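Read as drawn, `COC(=O)CC[CH2:7][N+:5]#[C-:6]>>COC(=O)CC[CH2:7][C:6]#[N:5]` has its reacting atoms at one end of an unbranched chain: the methylene carbon C7, the nitrogen N5 bonded to it, and the carbon C6 bonded to N5 and to nothing else.

The step drawn here, read from left to right, is a rearrangement of an isocyanide to a nitrile.

The reactant is a methyl ester whose chain ends in the isocyano group. Starting at the carbonyl carbon of the ester, the chain runs through two methylene groups to a third, C7, and this third methylene is the carbon that carries N5. The substituents of C7 are therefore two hydrogens, one neighbouring methylene group and N5. N5 is bonded to C7 and joined to C6 by a triple bond; it carries the formal positive charge of the group. C6 carries the formal negative charge and bears no hydrogen. The ester group, with its carbonyl oxygen and its methoxy group, stands two methylene groups away from C7 and takes no part in the bonds that change. Neither structure contains a ring. Two bonds change, both at C7: C7-N5 breaks and C7-C6 forms. The triple bond between N5 and C6 is drawn on both sides of the arrow, and the hydrogens on C7, the two other methylene groups and the ester group are drawn unchanged. Reactant and product are therefore isomers, with the same atoms connected in a different order. In the product the new bond C7-C6 makes C6 the carbon of a cyano group: C6 bears C7 and N5, N5 bears C6 alone, and no formal charges are drawn.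

Counted from the reactant at its lowest located minimum; in this class one molecule passes through the saddle point; all at B3LYP-D3(BJ)/def2-SVP in the gas phase, the geometries and harmonic frequencies too. Added here is the change in zero-point energy, the energy that a molecule's vibrations keep even at absolute zero. A correction of -1.9 kcal/mol leads from 43.0 kcal/mol in electronic energy to 41.1 kcal/mol with zero-point energy. 192 reactions of the class are counted: their median correction is -1.6 kcal/mol, and four of five run from -1.8 kcal/mol to -1.6 kcal/mol. What to try on a further reaction of the class: take off 1.6 kcal/mol, allow a margin of 0.2 kcal/mol; at least four cases in five stayed inside that. Here: 41.4 kcal/mol with the median correction, 41.1 kcal/mol by the calculation: 0.3 kcal/mol apart, outside the margin.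

How often such an estimate holds was counted on some computed cases of the class; for further cases it may hold less often.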